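What happens, along the path, when these two molecules join into one ring?

Good place to begin, and the structures themselves will take us a long way, so let us read them slowly. Start at the reactant end of the path, with the two partners just as they are drawn. One partner is `C[C:7]#[N+:2][N-:1]c1ccccc1`. Read its chain of three atoms in order: C7, N2, N1. C7 carries a methyl group and is drawn with a triple bond to N2, and N2 bears a formal positive charge. N1 bears a formal negative charge and a phenyl ring. The other partner is `CO[CH:4]=[CH2:8]`. Here C4 carries a methoxy group and is drawn with a double bond to C8, a methylene end.

Now compare the right-hand side of the reaction, `CO[C@@H:4]1[C:7](C)=[N:2][N:1](c2ccccc2)[CH2:8]1`. Its new ring has five members. Walking round it, you meet C4, C7, N2, N1 and C8. Two bonds form, C7-C4 and N1-C8. C4-C8 drops to a single bond. C7-N2 is drawn triple in the reactant and double in the ring. The methyl group on C7, the methoxy group on C4 and the phenyl ring on N1 all keep their places.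

The step drawn here, read from left to right, is a 1,3-dipolar cycloaddition of a nitrile imine to an alkene.

To follow the path, we need two conventions. Energies are given in electronic energy at B3LYP-D3(BJ)/def2-SVP in the gas phase and a barrier is counted from the complex of the two partners, unless something else is named. The bond orders are of Wiberg's kind, in the IAO basis and the charges are IAO charges.

Keep your eye on two pairs of atoms, C7 with C4 and N1 with C8. In the calculation, the point at 3% of the stretch of the path in which the bonds change has an electronic energy at B3LYP-D3(BJ)/def2-SVP in the gas phase of 8.7 kcal/mol above the complex of the two partners, with 2.62 Å for C7-C4 (bond order 0.06), 2.66 Å for N1-C8 (0.05).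

Where does the transition state lie? The transition state is reached at 34% of the stretch of the path in which the bonds change.

How high does it stand? The calculation gives a 14.0 kcal/mol barrier at B3LYP-D3(BJ)/def2-SVP in the gas phase, in electronic energy, above the complex of the two partners. The computed figure beside it is a 15.8 kcal/mol barrier at ωB97M-V/def2-TZVP//B3LYP-D3(BJ)/def2-SVP in the gas phase, in electronic energy, above the complex of the two partners.

Is the transition state early or late? Early or late is judged here by the bond orders: on average the two forming bonds have come 27% of their way at the transition state (early under 40%, late over 60%), which makes it early; the place on the way, in per cent of the stretch, is a second measure.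

The path runs in one stage.

Now return to C7-C4 and N1-C8, on the product side of the transition state. Along the computed path, the point at 73% of the stretch of the path in which the bonds change has an electronic energy at B3LYP-D3(BJ)/def2-SVP in the gas phase of 9.0 kcal/mol below the complex of the two partners, with 1.70 Å for C7-C4 (bond order 0.83), 2.01 Å for N1-C8 (0.69).

The point at 73% of that stretch is not the path's end: its energy stands 41.6 kcal/mol above the minimum at the product end of the path. Next comes a reaction energy of -50.6 kcal/mol at B3LYP-D3(BJ)/def2-SVP in the gas phase, in electronic energy, between the minima at the two ends of the path.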